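Two bonds have to break in `c1c[c:4]2c(cc1C1CCCC1)[c:2]([C:10](=[O:3])[O-:1])[n:8][o:9]2>>[O:3]=[C:10]=[O:1].c1c[c:4]([O-:9])c([C:2]#[N:8])cc1C1CCCC1`: C10-C2 and N8-O9. The step drawn here, read from left to right, is a Kemp decarboxylation, in which a 1,2-benzisoxazole-3-carboxylate loses carbon dioxide as the N-O bond breaks, drawn as one step.

Reading the left side as a drawing, the carboxylate carbon C10 hangs on C2 of a five-membered ring. The atoms of that ring are C2, N8, O9, C4 and the ring-fusion carbon next to C2. The ring shares an edge with a benzene ring that carries the cyclopentyl group. On the right side the five-membered ring is open. C10 leaves as carbon dioxide, and O1-C10 rises to a double bond. C2 and N8 are now the cyano group, and O9 is a charged oxygen on C4. The formal negative charge stands on O1 at the start and on O9 at the end.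

Anyone planning to use this step wants one number for how hard it is. How high is the pass? One saddle point can be quoted as several barriers, so which of them is meant, and where does each one stand?

Take the plain one to start with. Unless something else is named, an energy here is an electronic energy at ωB97M-V/def2-TZVP on geometries from B3LYP-D3(BJ)/ma-def2-SVP (with p functions on hydrogen) in a conductor-like polarizable continuum model of acetonitrile and a barrier is counted from the reactant at its lowest located minimum; the geometries were optimised in that medium too. On that footing the step faces a barrier of 29.2 kcal/mol above the reactant at its lowest located minimum, in electronic energy at ωB97M-V/def2-TZVP//B3LYP-D3(BJ)/ma-def2-SVP (with p functions on hydrogen) in a conductor-like polarizable continuum model of acetonitrile.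

Now come the other kinds of energy, one at a time. Next in line stands a barrier of 26.2 kcal/mol above the reactant at its lowest located minimum, in electronic energy with zero-point energy at ωB97M-V/def2-TZVP//B3LYP-D3(BJ)/ma-def2-SVP (with p functions on hydrogen) in a conductor-like polarizable continuum model of acetonitrile. The following stop is a barrier of 26.7 kcal/mol above the reactant at its lowest located minimum, in enthalpy at ωB97M-V/def2-TZVP//B3LYP-D3(BJ)/ma-def2-SVP (with p functions on hydrogen) in a conductor-like polarizable continuum model of acetonitrile.

The quantity that enters the rate of a step is the height of the saddle point once heat and disorder are both counted in. For this decarboxylation the calculation gives a barrier of 25.6 kcal/mol above the reactant at its lowest located minimum, in free energy (harmonic, 1 atm) at ωB97M-V/def2-TZVP//B3LYP-D3(BJ)/ma-def2-SVP (with p functions on hydrogen) in a conductor-like polarizable continuum model of acetonitrile. A different handling of the low modes yields a barrier of 25.7 kcal/mol above the reactant at its lowest located minimum, in free energy (low modes after Grimme, 1 atm) at ωB97M-V/def2-TZVP//B3LYP-D3(BJ)/ma-def2-SVP (with p functions on hydrogen) in a conductor-like polarizable continuum model of acetonitrile.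

The standard state is the last switch to try. The harmonic treatment then comes to a barrier of 25.6 kcal/mol above the reactant at its lowest located minimum, in free energy (harmonic, 1 M) at ωB97M-V/def2-TZVP//B3LYP-D3(BJ)/ma-def2-SVP (with p functions on hydrogen) in a conductor-like polarizable continuum model of acetonitrile. The low-mode treatment then comes to a barrier of 25.7 kcal/mol above the reactant at its lowest located minimum, in free energy (low modes after Grimme, 1 M) at ωB97M-V/def2-TZVP//B3LYP-D3(BJ)/ma-def2-SVP (with p functions on hydrogen) in a conductor-like polarizable continuum model of acetonitrile.

From where does the count start? So far it has started from the reactant at its lowest located minimum. The path has a starting point of its own, the minimum at its reactant end, and that start gives a barrier of 29.1 kcal/mol above the minimum at the reactant end of the path, in electronic energy at ωB97M-V/def2-TZVP//B3LYP-D3(BJ)/ma-def2-SVP (with p functions on hydrogen) in a conductor-like polarizable continuum model of acetonitrile.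

Where does the step lead? The step has a -24.8 kcal/mol reaction energy between the minima at the two ends of the path, in electronic energy at ωB97M-V/def2-TZVP//B3LYP-D3(BJ)/ma-def2-SVP (with p functions on hydrogen) in a conductor-like polarizable continuum model of acetonitrile. The path also has a -23.5 kcal/mol reaction energy between the minima at the two ends of the path, in electronic energy at B3LYP-D3(BJ)/ma-def2-SVP (with p functions on hydrogen) in a conductor-like polarizable continuum model of acetonitrile.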